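`CC(C)[C@@H:3]([CH2:5][CH:6]=[CH2:2])[CH:7]=[CH2:8]>>CC(C)/[CH:3]=[CH:7]\[CH2:8][CH2:2][CH:6]=[CH2:5]`

`CC[C@H:3]([CH2:5][CH:6]=[CH2:2])[CH:7]=[CH2:8]>>CC/[CH:3]=[CH:7]\[CH2:8][CH2:2][CH:6]=[CH2:5]`

One class holds both reactions shown: taken from left to right as drawn, either one is a Cope rearrangement.

The single change between the two structures is the group on C3: an isopropyl group in the isopropyl member, an ethyl group in the ethyl member. On the left-hand side of each reaction stands a branched diene, in which C3 carries that group, one hydrogen, the vinyl unit of C7 and C8, and the allyl unit of C5, C6 and C2. On the right-hand side stands an unbranched isomeric diene, with the chain C3, C7, C8, C2, C6, C5 and the group at its C3 end. The right-hand side has the new bond C2-C8, and C5-C3 is gone. C6-C5 rises to a double bond, as does C3-C7; C2-C6 drops to a single bond, as does C7-C8. The changed group sits on C3, an atom whose bonds change, on both sides; on the right-hand side it stands cis to C8 across C3-C7.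

At neither level is a structure relaxed again: reactants and products stand as optimised at B3LYP-D3(BJ)/def2-SVP; both reaction energies are defined alike: the difference between the reactant and the product, each at its lowest located minimum, with the left-hand side subtracted; neither the kind of energy nor the medium changes: each number is an electronic reaction energy in the gas phase; which member has the lower, that is the more negative, reaction energy is said only for differences above 1.0 kcal/mol.

For the reaction energy at B3LYP/def2-SVP the calculation returns -3.4 kcal/mol for the isopropyl member and -1.9 kcal/mol for the ethyl member; the two differ by 1.5 kcal/mol, with the isopropyl member the lower.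

At B3LYP-D3(BJ)/def2-SVP, -2.3 kcal/mol is computed as the reaction energy of the isopropyl member, -2.0 kcal/mol as that of the ethyl member; the two differ by 0.3 kcal/mol: too close to call.

On paper, the ethyl member's reaction forwards and the isopropyl member's backwards add up to an exchange, whose energy is the ethyl member's reaction energy less the isopropyl member's.

The isopropyl member's reaction energy shifts by +1.1 kcal/mol between B3LYP/def2-SVP and B3LYP-D3(BJ)/def2-SVP; the ethyl member's shifts by -0.1 kcal/mol; the difference between the two changes by 1.2 kcal/mol, from +1.5 kcal/mol to +0.3 kcal/mol.

In this class, where 249 pairs of 192 reactions are counted, a pair's difference changes by a median of 0.9 kcal/mol, against 1.2 kcal/mol for a reaction energy alone, both as sizes; in eight pairs out of ten the change is 1.7 kcal/mol or less; ranking is possible at B3LYP/def2-SVP for 201 pairs: at B3LYP-D3(BJ)/def2-SVP the ranking comes out the same in 160, opposite in 2, too close to call in 39; this pair is part of that count.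

If the pair is a new one of this class, the difference at B3LYP/def2-SVP serves as the estimate at B3LYP-D3(BJ)/def2-SVP, to within 1.7 kcal/mol eight times out of ten; in 160 of the 201 ranked pairs the lower member stays the same; single reaction energies are shifted more, but less than twice as much: 1.2 kcal/mol against 0.9 kcal/mol in the median; the 1.7 kcal/mol reflects how the differences scatter, not how accurate either level is.

This pair's own difference changes by 1.2 kcal/mol between the two settings, within the rule's 1.7 kcal/mol; the ranking that can be given at B3LYP/def2-SVP, with the isopropyl member lower, is too close to call at B3LYP-D3(BJ)/def2-SVP.

How often such an estimate holds was counted on some computed cases of the class; for further cases it may hold less often.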